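Let us stand at the board and begin with what the forecaster saw: the two structures, the bonds that change, the level, the medium and the question. It saw no number of the calculation. We share the same drawing: `COc1cc(-c2nc3cc[nH]cc-3n2)ccc1[S@:7]([CH2:1][CH:4]=[CH2:2])=[O:5]>>c1c(c([S:7][O:5][CH2:2][CH:4]=[CH2:1])ccc1-c1nc2-c(n1)c[nH]cc2)OC`. As drawn, the step is a [2,3]-sigmatropic shift of an allyl sulfoxide.

We read the structures first. In the reactant, S7 carries O5, the aryl ring and C1 of the allyl chain, and C4 stands between C1 and C2. The aryl ring bears a methoxy group ortho to sulfur and a bicyclic heteroaryl group para to it. In the product, O5 is bonded to S7 and to C2. So C2-O5 forms and C1-S7 breaks, while S7-O5 drops to a single bond, C4-C1 rises to a double bond and C2-C4 becomes single.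

Now the forecaster's reasoning. The forecaster reasoned that the allylic carbon-sulfur bond would be weak and the sulfinyl oxygen nucleophilic. That pair should allow a compact cyclic transition state with no full charge separation. The forecaster thought that reactant and product should interconvert without harsh heating, and that this should fix the size of the barrier. The forecaster reasoned that the aryl group would have only a small effect, since neither ring substituent would touch the reacting atoms. The forecaster concluded with one figure for the barrier in the gas phase. The forecaster pictured C1-S7 as strongly stretched at the transition state, with a large sulfur atom and a bond well into breaking. The forecaster pictured C2-O5 as long there too, in a somewhat open cyclic arrangement.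

We turn to the calculation. Barriers start from the starting minimum, as gas-phase electronic energy. The source of both energies and geometries is OrbMol v2, a neural network potential.

How high is the saddle point? The calculation returns a barrier of 25.5 kcal/mol. The blind guess of 22.0 kcal/mol for the barrier was 3.5 kcal/mol too low. Beside it we write a reaction energy of 2.6 kcal/mol, between the two end minima. One initial conformer underlies the barrier.

Now we look at the bonds themselves. The Wiberg bond orders were computed with GFN2-xTB. The saddle point carries a bond order of 1.56 for S7-O5 at the saddle point, a bond order of 1.53 for C4-C1 and a bond order of 1.40 for C2-C4. The two bonds drawn as made and broken show a bond order of 0.40 for C2-O5 and a bond order of 0.34 for C1-S7.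

Take the lengths, beginning on the sulfur side. The optimised structures have C1-S7 at 1.84 Å at the start of the path and a C1-S7 distance of 2.41 Å in the transition state. The guess of 2.40 Å for C1-S7 came out 0.01 Å too short.

On the oxygen side we write down a C2-O5 distance of 1.44 Å at the product end of the path and a C2-O5 distance of 1.94 Å at the saddle. The guess of 2.05 Å for C2-O5 ended up 0.11 Å too long. The potential aims to copy ωB97M-V in def2-TZVPD. A fit to DFT on related steps lowered the energy of the saddle point by three tenths of a kcal/mol.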